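The reactant `C[C:3]1(C)[O:1][C:5](=O)[C:2]1(C)O` holds a ring of four atoms as drawn: O1, C5, C2 and C3. C5 is a carbonyl carbon bonded to the ring oxygen O1. C3 carries two methyl groups and is bonded to O1. C2 carries a methyl group and a hydroxyl group and stands between C5 and C3. With labels the step is `C[C:2]1(O)[C:5](=O)[O:1][C:3]1(C)C>>C[C:2](O)=[C:3](C)C.O=[C:5]=[O:1]`. The products are the enol `C[C:3](C)=[C:2](C)O` and carbon dioxide. C2-C5 breaks and C3-O1 breaks, C2-C3 rises to a double bond, and C5-O1 rises to a double bond.

From the structures alone a forecaster reasoned about the sequence of the two breaking bonds. The forecaster argued that stretching C3-O1 would place positive charge on a carbon that its two methyl groups could stabilise. It reasoned that the two oxygen atoms on C5 would share the negative charge. The forecaster mistakenly thought that the lone pair of the hydroxyl group on C2 could push electron density toward C3, though that lone pair is not conjugated with C3 while C2 is still saturated. For C2-C5 the forecaster pictured nothing of that kind to help it, and this bond was expected to break only once C3-O1 had largely gone. No intermediate was expected between the two events, so the forecaster concluded that both would pass through a single saddle point. The forecaster assumed that the opening of the ring and the substituents would help the reaction. It reasoned that two single bonds would still have to be given up, and it guessed the height of the barrier and the place of the saddle point on that footing.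

Two conventions come before the numbers. Throughout, bond orders are Wiberg bond orders in the IAO basis. For the energies, what follows is electronic energy at B3LYP-D3(BJ)/def2-SVP in the gas phase wherever nothing else is named, with each barrier counted from the minimum at the reactant end of the path.

The path is followed from the reactant end, with an eye on the two ring bonds that have to go. Near the start of the stretch, at 2% of the stretch of the path in which the bonds change the electronic energy at B3LYP-D3(BJ)/def2-SVP in the gas phase is 8.9 kcal/mol above the minimum at the reactant end of the path, with C2-C5 at 1.51 Å (bond order 0.91), C3-O1 at 1.69 Å (0.75). Where does the top of the profile lie? In the calculation, the transition state comes at 48% of the stretch of the path in which the bonds change. On the location of the saddle point, the blind forecast that the transition state would be central holds: judged by how far the bond changes have come, the transition state is central. The profile has a 29.5 kcal/mol barrier in electronic energy above the minimum at the reactant end of the path at B3LYP-D3(BJ)/def2-SVP in the gas phase. A single-point energy on the same geometries yields a 34.4 kcal/mol barrier in electronic energy above the minimum at the reactant end of the path at ωB97M-V/def2-TZVP//B3LYP-D3(BJ)/def2-SVP in the gas phase. As to the height, the blind forecast of 32.0 kcal/mol for the barrier in electronic energy above the minimum at the reactant end of the path at B3LYP-D3(BJ)/def2-SVP in the gas phase was 2.5 kcal/mol too high.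

Beyond the top, the bond to watch is the one that still ties the carbon dioxide fragment to C2. On the product side, at 73% of the stretch of the path in which the bonds change the electronic energy at B3LYP-D3(BJ)/def2-SVP in the gas phase is 17.4 kcal/mol above the minimum at the reactant end of the path, with C2-C5 at 1.97 Å (bond order 0.29), C3-O1 at 2.43 Å (0.03). How far apart along the stretch do the two bonds change? The computed bond orders say that C3-O1 reaches half of its change at 33% of the stretch of the path in which the bonds change, and that C2-C5 reaches half of its change at 61% of that stretch. Concerning the sequence, the blind forecast that C3-O1 would change before C2-C5 along the path holds: along the path C3-O1 changes before C2-C5. The forecast that the path would run in one stage holds: the path has a single stage.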